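`CC(=O)[CH:3]=[N+:8]=[N-:6].C[C:7]#[C:1]CO>>CC(=O)[C@H:3]1[N:8]=[N:6][C:1](CO)=[C:7]1C`

`CC(=O)[CH:3]=[N+:8]=[N-:6].CC[C:1]#[C:7]C>>CC[C:1]1=[C:7](C)[C@H:3](C(C)=O)[N:8]=[N:6]1`

Each of the two reactions drawn here, read from left to right, is a 1,3-dipolar cycloaddition of a diazo compound to an alkyne.

Both reactions start from the same diazo ketone: an acetyl group and one hydrogen on C3, then the chain C3, N8, N6, with a formal plus charge on N8 and a formal minus charge on N6. The partner in each case is an internal alkyne with a methyl group on C7. In the hydroxymethyl member, C1 of the alkyne carries a hydroxymethyl group; in the ethyl member, C1 carries an ethyl group. That group is the one change between the two reactions, and it sits directly on an atom that gains a bond. On the bench chemist's drawing, two bonds form: C3-C7 joins the diazo carbon to the methyl-bearing alkyne carbon, and N6-C1 joins the terminal nitrogen to the other alkyne carbon. No bond breaks as drawn. C3-N8 drops to a single bond, and C7-C1, a triple bond in the alkyne, drops to a double bond. Each product is a five-membered ring of C3, N8, N6, C1 and C7, with a nitrogen-nitrogen double bond between N8 and N6 and a carbon-carbon double bond between C1 and C7. C3 is now a ring carbon holding the acetyl group and its hydrogen.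

All barriers here are electronic energies in the gas phase; which barrier is the lower is said only for gaps over 1.0 kcal/mol; one set of geometries, from B3LYP-D3(BJ)/def2-SVP, serves both levels; the two barriers have the same kind of zero: the separated molecules.

The barriers at B3LYP-D3(BJ)/def2-SVP are 14.7 kcal/mol for the hydroxymethyl member and 16.1 kcal/mol for the ethyl member; the gap is 1.4 kcal/mol, and the lower barrier is the hydroxymethyl member's.

At B3LYP-D3(BJ)/def2-TZVP, the hydroxymethyl member has a barrier of 17.9 kcal/mol and the ethyl member one of 19.3 kcal/mol: the hydroxymethyl member has the lower barrier, by 1.4 kcal/mol.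

With the change of level the hydroxymethyl member's barrier moves by +3.2 kcal/mol and the ethyl member's by +3.2 kcal/mol; the gap, the ethyl member's barrier less the hydroxymethyl member's, stays at +1.4 kcal/mol: unchanged to the tenth.

Taking the counted pairs of the class together, 560 pairs of 484 reactions, the same change of level moves a barrier by 2.5 kcal/mol in the median and a pair's gap by 0.4 kcal/mol, sizes without sign; eight of ten gaps move by 1.0 kcal/mol or less; taken over the 403 pairs whose gap is called at B3LYP-D3(BJ)/def2-SVP: the same order at B3LYP-D3(BJ)/def2-TZVP in 353, the other order in 1, too close to call in 49; the class's count takes in this pair too.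

Turning to a further pair of the class, the estimate of the gap at B3LYP-D3(BJ)/def2-TZVP is the gap at B3LYP-D3(BJ)/def2-SVP, to within 1.0 kcal/mol in eight cases of ten; the barriers themselves move at least twice as far: 2.5 kcal/mol in the median against 0.4 kcal/mol; what is counted is what the change of level does to a pair's gap, not the error of either level.

The gap of this pair moves by 0.0 kcal/mol, which lies within the 1.0 kcal/mol that covers eight cases of ten; and the order stands: the lower barrier is the hydroxymethyl member's at B3LYP-D3(BJ)/def2-SVP and at B3LYP-D3(BJ)/def2-TZVP.

How often such an estimate holds was counted on some computed cases of the class; for further cases it may hold less often.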